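Look first at what is drawn. The reactant `C#CC[NH:8][CH:3]=O` is a formamide. The carbon C3 carries a carbonyl oxygen, the hydrogen H3 and the nitrogen N8. The nitrogen carries H8 and a propargyl group, that is a methylene carbon joined to a terminal alkyne. On the product side you find `[H][H]` and `C#CCN=C=O`.

Which bonds have to change? C3-H3 breaks. N8-H8 breaks. H3-H8 forms. C3-N8 rises to a double bond. The reacting atoms H3, C3, N8 and H8 close a ring of four atoms at the transition state. The propargyl group has no part in that ring.

What would you say with nothing but these drawings? A forecaster who saw only the structures expected a costly climb, because the two hydrogens would have to meet across a four-centre arrangement that suits neither of them. It reasoned that the propargyl group would be a spectator. The forecaster argued that a well stabilised product should take something off the usual cost of such an elimination. On timing, the forecaster pictured H3 as the hydride-like partner and H8 as the proton-like one. It reasoned that the hydrogen on the more acidic atom would loosen first, so that N8-H8 should change before C3-H3. The forecaster judged that the transition state would be late, because it thought the barrier would be set by product-like features. It expected one smooth stage through one saddle point.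

Now walk along the path with me. Two conventions come ahead of the numbers. On energies, unless something else is named, an energy here is an electronic energy at B3LYP-D3(BJ)/def2-SVP in the gas phase, and a barrier is counted from the minimum at the reactant end of the path. On the electronic quantities, the charges are IAO charges and the bond orders are of Wiberg's kind, in the IAO basis.

Where do the four ring atoms stand near the start of the stretch? Keep your eye on the two bonds to hydrogen and on the gap between H3 and H8: 24% into the stretch of the path in which the bonds change, the electronic energy at B3LYP-D3(BJ)/def2-SVP in the gas phase stands at 68.1 kcal/mol above the minimum at the reactant end of the path; H3-H8 is 1.25 Å long (bond order 0.10), C3-H3 is 1.39 Å long (0.64), N8-H8 is 1.18 Å long (0.67).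

Next, where is the top? In the calculation the transition state comes at 43% of the stretch of the path in which the bonds change. There the path reaches a barrier in electronic energy above the minimum at the reactant end of the path at B3LYP-D3(BJ)/def2-SVP in the gas phase that comes to 82.8 kcal/mol. The second level, applied to the same geometries, yields a barrier in electronic energy above the minimum at the reactant end of the path at ωB97M-V/def2-TZVP//B3LYP-D3(BJ)/def2-SVP in the gas phase that comes to 85.1 kcal/mol. As to that height, the blind forecast of 77.0 kcal/mol for the barrier in electronic energy above the minimum at the reactant end of the path at B3LYP-D3(BJ)/def2-SVP in the gas phase lies 5.8 kcal/mol under the calculated value.

How product-like is the saddle point? The blind forecast that the transition state would be late does not hold: judged by how far the bond changes have come, the transition state is central.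

Now ask about the two breaking bonds. For the one on nitrogen, N8-H8 is half changed at 37% of the stretch of the path in which the bonds change. For the one on carbon, C3-H3 is half changed at 38% of that stretch. Now the sequence. The blind forecast that N8-H8 would change before C3-H3 along the path does not hold: along the path N8-H8 and C3-H3 change together.

What remains is the product end. Look at the hydrogen molecule and at its distance from C3 and N8: 92% into the stretch of the path in which the bonds change, the electronic energy at B3LYP-D3(BJ)/def2-SVP in the gas phase stands at 53.3 kcal/mol above the minimum at the reactant end of the path; H3-H8 is 0.77 Å long (bond order 0.87), C3-H3 is 1.96 Å long (0.04), N8-H8 is 1.85 Å long (0.03).

And the number of stages? The blind forecast that the path would run in one stage holds: along the path the bonds change in one stage.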